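`COC(=O)C[N+:2](=[CH2:9])[O-:6].CO[CH:1]=[CH2:3]`

Ring to keep in mind: C9, N2, O6, C1 and C3, the five reacting atoms, closed by two new bonds, C9-C3 and O6-C1. Here is the step as drawn: `COC(=O)C[N+:2](=[CH2:9])[O-:6].CO[CH:1]=[CH2:3]>>COC(=O)C[N:2]1[CH2:9][CH2:3][C@H:1](OC)[O:6]1`. As drawn, from left to right, this step is a 1,3-dipolar cycloaddition of a nitrone to an alkene.

Reading the nitrone: N2 carries the positive formal charge and O6 the negative one. C9 is a methylene end, double-bonded to N2. The third substituent on N2 is a methylene arm that carries the ester group, and that arm stays outside the ring. Reading the alkene: C1 bears the methoxy group and is double-bonded to C3, the methylene end. So C9 must bond to C3, and O6 to C1: the two methylene ends meet, and the oxygen meets the methoxy-bearing carbon. C9-N2 drops to a single bond, and so does C3-C1. N2-O6 is drawn single on both sides of the arrow. In the drawn product C1 is a stereocentre, carrying the methoxy group, O6, C3 and one hydrogen. The calculation follows the endo path, with methoxy as the reference group.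

Conventions for everything below: the level is B3LYP-D3(BJ)/def2-SVP in the gas phase, the energies are given in electronic energy and a barrier is counted from the complex of the two partners, unless something else is named. For the bonds, charges are IAO charges and bond orders are Wiberg bond orders in the IAO basis. The path runs in one stage.

Where does the transition state lie? The transition state comes at 40% of the stretch of the path in which the bonds change.

How high is it? The path has a barrier that comes to 10.9 kcal/mol in electronic energy above the complex of the two partners at B3LYP-D3(BJ)/def2-SVP in the gas phase. Beside it stands a barrier that comes to 14.6 kcal/mol in electronic energy above the complex of the two partners at ωB97M-V/def2-TZVP//B3LYP-D3(BJ)/def2-SVP in the gas phase.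

How far have the two forming bonds come at the transition state? Early or late is judged here by the bond orders: on average the two forming bonds have come 34% of their way at the transition state (early under 40%, late over 60%), which makes it early; the place on the way, in per cent of the stretch, is a second measure.

Next stop on the stretch: the atoms to watch are C9 and C3 on one side, O6 and C1 on the other. 49% into the stretch of the path in which the bonds change, the electronic energy at B3LYP-D3(BJ)/def2-SVP in the gas phase stands at 9.7 kcal/mol above the complex of the two partners; C9-C3 is 2.01 Å long (bond order 0.57), O6-C1 is 2.19 Å long (0.36).

Then one more stop. How do C9-C3 and O6-C1 stand there? 99% into that stretch the energy stands at -26.9 kcal/mol; C9-C3 is 1.56 Å long (bond order 0.98), O6-C1 is 1.55 Å long (0.86).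

Careful here: the point at 99% of that stretch is not the path's end: its energy stands 4.3 kcal/mol above the minimum at the product end of the path. The calculation gives a -31.2 kcal/mol reaction energy in electronic energy between the minima at the two ends of the path at B3LYP-D3(BJ)/def2-SVP in the gas phase.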